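The groups on the reacting atoms can be read straight off the drawing: `COC(=O)[C@@H]1C[C@@H:4]2[CH:6]=[N:2][C@@:1]1(C)[N:8]=[N:9]2>>COC(=O)[C@@H]1C[CH:4]=[CH:6][N:2]=[C:1]1C.[N:9]#[N:8]`. The step drawn here, read from left to right, is a retro-Diels-Alder loss of dinitrogen from the bicyclic adduct of an azine and an alkene.

Start with C1, the busiest carbon in the reactant. It carries a methyl group and has no hydrogen, and its other three bonds go to N2, to N8 and to the ring carbon that bears the methyl ester. The ester group therefore stands on a neighbour of C1, and on no reacting atom itself. C4 carries one hydrogen and no other substituent, and it is bonded to N9, to C6 and to a ring methylene. That methylene links C4 to the ester-bearing carbon. C6 carries one hydrogen and is double-bonded to N2. The three nitrogens, N2, N8 and N9, carry no substituents at all.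

As a synthetic chemist I read the reactant as a bicycle. Three links of two atoms each join the bridgeheads C1 and C4: the pair N8 and N9, the pair N2 and C6, and the pair made up of the ester-bearing carbon and the methylene.

The bond changes come straight from the drawing. Two bonds break, C1-N8 and N9-C4, and the nitrogen pair leaves as dinitrogen, where N8-N9 is a triple bond in place of a double bond. Nothing new joins atoms that were apart. In the ring that stays behind, C1-N2 rises to a double bond, C4-C6 rises to a double bond, and C6-N2 drops to a single bond.

The remaining ring has six members: C1, N2, C6, C4, the methylene and the ester-bearing carbon. The methyl group stays on C1, C4 and C6 keep one hydrogen each, and the ester group keeps its place on its ring carbon.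

The two breaking bonds differ as drawn. C1-N8 ends on the carbon with the methyl group, and N9-C4 ends on a carbon with a hydrogen. How far have the two gone at the saddle point?

Counted from the minimum at the reactant end of the path, the energies are electronic, at B3LYP-D3(BJ)/def2-SVP in the gas phase; how far a bond has come is measured by the share made of its change in Wiberg bond order from end to end of the path. This step's barrier is 7.2 kcal/mol and its reaction energy -34.6 kcal/mol. The saddle point has C1-N8 at 1.82 Å (bond order 0.56) and N9-C4 at 1.83 Å (bond order 0.58). There the two breaking bonds have come 39% of their way on the mean; in its class, 376 steps computed alike, the median is 39% and eight of ten lie between 36% and 42%: this step lies inside that span. Up to a reaction energy of -35.3 kcal/mol, their median, these steps make up the more downhill half, with saddle points at a median of 38%; the other half at 39%: within a point of each other: in this class the two halves do not part; this step is of the less downhill half. Beside two other classes computed alike, from the most downhill on, each with its median reaction energy and the median of how far the bonds have come at its saddle points: this step's own class, 376 steps: -35.3 kcal/mol, 39%; 65 steps of the kind a 1,3-shift of boron from carbon to oxygen in an alpha-boryl ketone: -15.1 kcal/mol, 51%; 648 steps of the kind a [1,5]-sigmatropic hydrogen shift: -1.4 kcal/mol, 49%. Eight of ten or more of the steps of this step's class keep within 3 points of its median; allow for as much on a next step of the class.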